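Note to self: one fluorophenyl group sits on a saturated ring carbon, right next to the alkene, in `Fc1cccc([C@H:6]2[CH:5]=[CH:9][CH2:8]2)c1>>Fc1cccc(/[CH:6]=[CH:5]\[CH:9]=[CH2:8])c1`. The step drawn here, read from left to right, is an electrocyclic ring opening of a cyclobutene.

The four-membered ring runs C6, C5, C9, C8 and back to C6. C6 is the substituted carbon: it carries one hydrogen and the aryl group, and the drawing marks it as a stereocentre. It is bonded to C5 on one side and to C8 on the other. C5 and C9 are the alkene carbons, with one hydrogen each, joined by the ring's double bond. C8 is a plain methylene with two hydrogens, and it links C9 back to C6. The aryl group is a benzene ring with the fluorine meta to the carbon attached to C6. Among the reacting atoms, C6 alone bears a group beyond hydrogen.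

One molecule goes in and one comes out, with the same atoms. C6-C8 breaks, and that opens the ring. C6-C5 rises to a double bond, C9-C8 rises to a double bond, and C5-C9 drops to a single bond. No new pair of atoms gets bonded: those three links are all present in the reactant and change their order alone.

New in the product is an open chain of four carbons with two double bonds, a diene. C6 bears the aryl group and one hydrogen and is a stereocentre no longer, C8 is a terminal methylene, and the drawn C6-C5 double bond is cis, with the aryl group and C9 on the same side. The fluorophenyl ring is the same on both sides of the arrow.

B3LYP-D3(BJ)/def2-SVP, gas phase, for energies, geometries and harmonic frequencies alike; in this class one molecule passes through the saddle point, and both barriers count from the reactant at its lowest located minimum. Vibrations keep half a quantum each even at absolute zero: the zero-point energy; its change on the way to the saddle point goes into the barrier. 35.6 kcal/mol in electronic energy, 33.6 kcal/mol with zero-point energy: a correction of -2.0 kcal/mol. Four in five of 208 counted reactions of the class show a correction from -2.1 kcal/mol to -1.6 kcal/mol, median -1.8 kcal/mol. Among these reactions a correction of -1.8 kcal/mol brought the electronic barrier to the one with zero-point energy, within a margin of 0.3 kcal/mol, in at least four cases in five. What the median correction gives here, 33.8 kcal/mol, misses the computed 33.6 kcal/mol by 0.2 kcal/mol: inside the margin.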